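`C/[N+:3]([CH2-:1])=[CH:2]\c1ccc(F)cc1.C[CH:7]=[CH2:8]`

Five atoms make the ring I have to watch: C1, N3, C2, C8 and C7. Here is the step as drawn: `C/[N+:3]([CH2-:1])=[CH:2]\c1ccc(F)cc1.C[CH:7]=[CH2:8]>>C[N:3]1[CH2:1][C@H:7](C)[CH2:8][C@H:2]1c1ccc(F)cc1`. As drawn, from left to right, this step is a 1,3-dipolar cycloaddition of an azomethine ylide to an alkene.

I read the left side now. One partner is a chain of three atoms, C1, N3 and C2. N3 carries a methyl group and the plus sign. C1 is a methylene end and carries the minus sign. C2 holds one hydrogen and a phenyl ring with fluorine opposite the point of attachment. N3 and C2 are double-bonded as drawn.

The other partner is a three-carbon alkene. C7 bears a methyl group. C8 is the methylene end. C7 and C8 are double-bonded.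

Now I count the changes. Two bonds form: C2-C8 and C1-C7. C2-N3 drops to a single bond. C8-C7 drops to a single bond. N3 stays bonded to C1 and C2, and C7 stays bonded to C8, so a ring closes with the nitrogen inside it. On the right side, C7 keeps its methyl group, C2 keeps the aryl ring, and N3 keeps its methyl group. Both C7 and C2 are drawn as stereocentres. I take that as settled. The transition state here is exo, with methyl as the reference group.

Two definitions, and I stick to them. I fix the energies: unless the sentence names something else, read every energy as electronic energy at B3LYP-D3(BJ)/def2-SVP in the gas phase and every barrier as measured from the complex of the two partners. I fix the bond language too: by bond order is meant the Wiberg bond order in the IAO basis, by charge the IAO charge.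

I look at the pairs C2, C8 and C1, C7: 1% of the way along the stretch of the path in which the bonds change, the electronic energy at B3LYP-D3(BJ)/def2-SVP in the gas phase lies 1.1 kcal/mol above the complex of the two partners; C2-C8 measures 2.76 Å (bond order 0.08), C1-C7 measures 2.79 Å (0.09).

Where does the transition state lie? The transition state is reached at 31% of the stretch of the path in which the bonds change.

How high does that point stand? The climb comes out as a barrier of 3.0 kcal/mol in electronic energy above the complex of the two partners at B3LYP-D3(BJ)/def2-SVP in the gas phase. Beside it stands a barrier of 3.6 kcal/mol in electronic energy above the complex of the two partners at ωB97M-V/def2-TZVP//B3LYP-D3(BJ)/def2-SVP in the gas phase.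

How far have the forming bonds C2-C8 and C1-C7 come at the transition state? Early or late is judged here by the bond orders: on average the two forming bonds have come 23% of their way at the transition state (early under 40%, late over 60%), which makes it early; the place on the way, in per cent of the stretch, is a second measure.

I commit to that and move on. Along the path the bonds change in one stage.

Back to the pairs C2, C8 and C1, C7: 73% of the way along the stretch of the path in which the bonds change, the electronic energy at B3LYP-D3(BJ)/def2-SVP in the gas phase lies 17.3 kcal/mol below the complex of the two partners; C2-C8 measures 2.03 Å (bond order 0.73), C1-C7 measures 1.91 Å (0.79).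

The path goes on beyond the point at 73% of that stretch: the energy there is still 38.8 kcal/mol above the minimum at the product end of the path. I close on a reaction energy that comes to -56.1 kcal/mol in electronic energy between the minima at the two ends of the path at B3LYP-D3(BJ)/def2-SVP in the gas phase. B3LYP-D3(BJ)/def2-SVP puts this step's reaction energy too high: on the same geometries ωB97M-V/def2-TZVP gives -66.3 kcal/mol.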